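How high is the barrier here? I turn to the drawing.

`[CH2:3]1[CH2:2][N:5]([CH2:7][CH2:6][N:1]1[CH2:4]C#Cc1cc2c(c(C(OCC)=O)cn(CC)c2cc1)=O)C(OC(C)(C)C)=O`

I look for the six-membered ring. It holds N1 and N5 at opposite corners. N1 carries C4, and C4 leads to the alkyne and on to the quinolone. N5 carries the tert-butyl carbamate. The moving part runs C6-C7-N5-C2-C3-N1, and all of it lies inside the ring. What happens here is a piperazine ring passing out of its chair. I note where the arm sits. C4 on N1 is equatorial in the starting chair. Behind the energies and structures stands the neural network potential OrbMol v2.

The forecaster began with the ring's nitrogens. It judged that N5, its lone pair delocalised into the carbonyl, sat nearly flat and made the ring a little easier to distort than a cyclohexane, while N1 stayed pyramidal. The slim arm on N1 and the distant quinolone looked like spectators, with no contact to the ring. It reasoned that leaving the chair meant squeezing the C2-C3 or C6-C7 torsion towards eclipsing, and that this eclipsing set the barrier, a little below the cyclohexane value. For the end point it pictured a twist-boat that kept some eclipsing and lost some of the ideal lone-pair arrangement at N1, while the carbamate stayed conjugated. That penalty seemed moderate, a little below the carbocyclic gap, with a small barrier left for the return.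

Now I read the calculation. The potential stands in for ωB97M-V with def2-TZVPD. The two minima are a chair and a boat-like form. The measure is gas-phase electronic energy, from the first minimum, save where noted. The path crosses a saddle point 7.6 kcal/mol above the start in electronic energy. The path was traced from one starting conformer. I also get a barrier of 7.7 kcal/mol in free energy at 298 K, low modes after Grimme. The guess of 10.0 kcal/mol for the barrier in electronic energy proved 2.4 kcal/mol too high. Now the end point. The second minimum sits 5.4 kcal/mol above the first in electronic energy. In free energy at 298 K, the end minus the start is 4.8 kcal/mol. On the end minus the start in electronic energy the forecaster named 5.5 kcal/mol, which is 0.1 kcal/mol too high. That leaves a barrier of 2.2 kcal/mol in electronic energy for the way back. I check the ring itself next. The total pucker of the ring goes from 0.56 Å in the chair to 0.61 Å at the top of the barrier and to 0.73 Å in the boat-like form. The sum of the three bond angles at N1 is about 335° in the chair, 334° at the top of the barrier and about 340° in the boat-like form. This is the first leg of a ring inversion; the way on to the other chair was not computed.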